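In `Clc1cc[n:1]cc1.Clc1ccc([C:7](=[O:6])[O:9][OH:4])cc1>>Clc1cc[n+:1]([O-:4])cc1.Clc1ccc([C:7]([OH:6])=[O:9])cc1`, the nitrogen N1 stands in a pyridine ring between two ring carbons that each carry one hydrogen, and a chlorine sits on the ring carbon para to N1. The partner, `[O:6]=[C:7]([O:9][OH:4])c1ccc(Cl)cc1`, bears at C7 a doubly bonded O6 and a singly bonded O9; O9 is joined to O4, O4 carries H4, and C7 is attached to a benzene ring with a chlorine para to that attachment. As drawn, from left to right, this step is an oxidation of a pyridine at nitrogen to its N-oxide by a peracid. On the product side, `[O-:4][n+:1]1ccc(Cl)cc1` is the pyridine ring with O4 on N1, drawn with a positive formal charge at N1 and a negative formal charge at O4. The second product, `[O:9]=[C:7]([OH:6])c1ccc(Cl)cc1`, is a carboxylic acid on the chlorinated benzene ring: C7 carries O6, which now bears the former H4, and O9 as its doubly bonded oxygen. Two bonds are new, N1-O4 and H4-O6. Two bonds are gone, O4-H4 and O4-O9. O4 passes from O9 to N1, and thereby from one molecule to the other, while H4 passes from O4 to O6 within the atoms of the peracid. C7-O6 drops to a single bond, and O9-C7 rises to a double bond. The geometries come from B3LYP-D3(BJ)/def2-SVP and stay the same at both levels; by reaction energy is meant the difference between the separate, relaxed molecules of the two sides; electronic energies in the gas phase are used throughout. For this step the calculation gives a reaction energy of -25.3 kcal/mol at B3LYP-D3(BJ)/def2-SVP and of -21.0 kcal/mol at ωB97M-V/def2-TZVP: a shift of +4.3 kcal/mol. Among the 58 steps counted for this class, the shift has a median of +4.1 kcal/mol, eight of ten from +3.8 kcal/mol to +5.0 kcal/mol; this step, one of those counted, lies inside that span. For a further step of this class, add 4.1 kcal/mol to its reaction energy at B3LYP-D3(BJ)/def2-SVP to estimate the one at ωB97M-V/def2-TZVP, allowing 0.9 kcal/mol (how far that span reaches from its median); such a margin covers the move from one level to the other and says nothing of the error left at the second. Worked on this step, -25.3 kcal/mol plus 4.1 kcal/mol makes -21.2 kcal/mol, against -21.0 kcal/mol at ωB97M-V/def2-TZVP; the difference, 0.2 kcal/mol, is inside the margin.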